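What happens at the transition states of the four rival paths that start from `C=C/C=C/C(C)=O` and `O=CCc1ccco1`, and how high is each barrier?

All four paths start from the same two molecules, and they differ in orientation and in name. One molecule, with labels, is `CC(=O)/[CH:9]=[CH:4]/[CH:3]=[CH2:8]`: C9 carries the acetyl group and is doubly bonded to C4, C4 is joined to C3, and C3 is doubly bonded to the methylene end C8. The other is `c1coc(C[CH:2]=[O:5])c1`: C2 is doubly bonded to O5 and carries the furylmethyl group. Each path joins the two ends of the four-carbon chain, C8 and C9, to the two atoms of the aldehyde group, C2 and O5. The meta orientation forms C8-C2 and C9-O5, as drawn for the exo meta path: `CC(=O)/[CH:9]=[CH:4]/[CH:3]=[CH2:8].c1coc(C[CH:2]=[O:5])c1>>CC(=O)[C@H:9]1[CH:4]=[CH:3][CH2:8][C@H:2](Cc2ccco2)[O:5]1`. The ortho orientation forms C9-C2 and C8-O5, as drawn for the exo ortho path: `CC(=O)/[CH:9]=[CH:4]/[CH:3]=[CH2:8].c1coc(C[CH:2]=[O:5])c1>>CC(=O)[C@H:9]1[CH:4]=[CH:3][CH2:8][O:5][C@@H:2]1Cc1ccco1`. Each orientation comes in an exo and an endo form, and these end in different stereoisomers: the endo meta path gives `CC(=O)[C@H:9]1[CH:4]=[CH:3][CH2:8][C@@H:2](Cc2ccco2)[O:5]1`, and the endo ortho path gives `CC(=O)[C@H:9]1[CH:4]=[CH:3][CH2:8][O:5][C@H:2]1Cc1ccco1`. On every path the reacting atoms form a ring of six atoms at the transition state, and in all four transition states the acetyl carbonyl group is s-cis to the C4-C9 double bond. Two bonds form on each path. C2-O5, C3-C8 and C4-C9 drop to single bonds, and C3-C4 rises to a double bond.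

Three questions stay open. How far has each new bond come at each transition state? How high is each barrier? Where do the transition states differ?

For the bond changes, the charges are IAO charges and the bond orders are of Wiberg's kind, in the IAO basis, at B3LYP-D3(BJ)/def2-SVP. As for the energies, what follows is electronic energy at ωB97M-V/def2-TZVP on geometries from B3LYP-D3(BJ)/def2-SVP in the gas phase, with each barrier counted from the separated molecules, wherever nothing else is named.

Take the exo meta path, with C8 bonding to C2 and C9 bonding to O5. In the calculation, C8-C2 has made 51% of its change in bond order at the transition state of the exo meta path, and C9-O5 has made 35% of its change in bond order. This path has a 24.2 kcal/mol barrier in electronic energy above the separated molecules at ωB97M-V/def2-TZVP//B3LYP-D3(BJ)/def2-SVP in the gas phase on the exo meta path.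

The endo meta path makes the same two bonds. Here C8-C2 has made 52% of its change in bond order at the transition state of the endo meta path, and C9-O5 has made 33% of its change in bond order. Set side by side, C8-C2 is further along than C9-O5 at the transition state of the endo meta path. This path shows a 23.0 kcal/mol barrier in electronic energy above the separated molecules at ωB97M-V/def2-TZVP//B3LYP-D3(BJ)/def2-SVP in the gas phase on the endo meta path.

Now the ortho orientation, with C9 bonding to C2 and C8 bonding to O5. On the exo form, C9-C2 has made 44% of its change in bond order at the transition state of the exo ortho path, and C8-O5 has made 41% of its change in bond order. This path has a 23.3 kcal/mol barrier in electronic energy above the separated molecules at ωB97M-V/def2-TZVP//B3LYP-D3(BJ)/def2-SVP in the gas phase on the exo ortho path.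

The endo ortho path makes the same two bonds: C9-C2 has made 44% of its change in bond order at the transition state of the endo ortho path, and C8-O5 has made 44% of its change in bond order. Read as a pair, at the transition state of the endo ortho path, C9-C2 and C8-O5 are about equally far along. This path shows a 22.7 kcal/mol barrier in electronic energy above the separated molecules at ωB97M-V/def2-TZVP//B3LYP-D3(BJ)/def2-SVP in the gas phase on the endo ortho path.

Now the barriers side by side. For the two endo paths, the barrier in electronic energy above the separated molecules at ωB97M-V/def2-TZVP//B3LYP-D3(BJ)/def2-SVP in the gas phase of the endo ortho path and that of the endo meta path lie 0.3 kcal/mol apart, which counts as about the same. The endo ortho path and the endo meta path lie too close to name a winner. Within the meta orientation, the barrier in electronic energy above the separated molecules at ωB97M-V/def2-TZVP//B3LYP-D3(BJ)/def2-SVP in the gas phase on the endo meta path, 23.0 kcal/mol, is lower than that on the exo meta path, 24.2 kcal/mol. Within the ortho orientation, the barrier in electronic energy above the separated molecules at ωB97M-V/def2-TZVP//B3LYP-D3(BJ)/def2-SVP in the gas phase of the endo ortho path and that of the exo ortho path lie 0.6 kcal/mol apart, which counts as about the same. The four paths span a range of 1.5 kcal/mol between the lowest and the highest value of the barrier in electronic energy above the separated molecules at ωB97M-V/def2-TZVP//B3LYP-D3(BJ)/def2-SVP in the gas phase in the series.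

What do the transition states share? The transition state is central in all four paths.

Where do they differ in charge? O5 takes up a new bond on every path, and it is the atom to look at next. In rising order of the charge on O5 at the transition state: the endo meta path, -0.47 e, and the exo meta path, -0.46 e, about the same; the exo ortho path, -0.43 e, and the endo ortho path, -0.42 e, about the same. For C2, its partner in the old double bond, the two endo paths show 0.17 e on C2 at the transition state of the endo meta path and 0.19 e on C2 at the transition state of the endo ortho path.

And the four rings at the end of the paths? In rising order of the reaction energy in electronic energy between the separate, relaxed molecules of the two sides at ωB97M-V/def2-TZVP//B3LYP-D3(BJ)/def2-SVP in the gas phase: the endo meta path, -27.9 kcal/mol; the exo meta path, -26.5 kcal/mol, and the exo ortho path, -26.5 kcal/mol, and the endo ortho path, -26.0 kcal/mol, about the same.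

The two endo barriers can also be read at the level of the geometries. There the endo meta path has an 18.1 kcal/mol barrier in electronic energy above the separated molecules at B3LYP-D3(BJ)/def2-SVP in the gas phase on the endo meta path. The endo ortho path has a 17.4 kcal/mol barrier in electronic energy above the separated molecules at B3LYP-D3(BJ)/def2-SVP in the gas phase on the endo ortho path.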